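`F[C@H:7]1[CH2:9][CH:8]=[N:6]1>>F/[CH:7]=[N:6]/[CH:8]=[CH2:9]` and `Fc1ccc([C@@H:7]2[CH2:9][CH:8]=[N:6]2)cc1>>Fc1ccc(/[CH:7]=[N:6]/[CH:8]=[CH2:9])cc1`

As drawn, from left to right, either reaction is a four-electron ring opening of a 1-azetine.

The fluoro member and the 4-fluorophenyl member share the same four-membered ring, built from three carbon atoms and one nitrogen atom. Around that ring, N6 carries a double bond to C8, C8 is joined to the methylene carbon C9, C9 is joined to C7, and C7 is joined by a single bond back to N6. C8 and C7 each bear one hydrogen. The one bond that breaks is C9-C7, and no new bond forms between separate atoms. In the same step N6-C7 rises to a double bond, C9-C8 rises to a double bond, and C8-N6 drops to a single bond. The one group that is changed stands on C7, an end of the breaking bond. In the fluoro member that group is a single fluorine atom, attached directly to C7. In the 4-fluorophenyl member it is a benzene ring attached to C7 through one ring carbon, with fluorine on the ring carbon para to that attachment, outside the reacting atoms. Each product is an open chain running C7, N6, C8, C9, with a methylene end at C9 and the changed group still on C7.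

The kind of energy and the medium stay the same throughout: electronic energy, in the gas phase; both members' barriers are counted from the reactant at its lowest located minimum; a gap is called only where it is larger than 1.0 kcal/mol; no structure is optimised anew for either level: the geometries are those of B3LYP-D3(BJ)/def2-SVP. At B3LYP-D3(BJ)/def2-SVP one finds a barrier of 26.3 kcal/mol for the fluoro member and of 25.5 kcal/mol for the 4-fluorophenyl member, a gap of 0.8 kcal/mol: too close to call. The barriers at B3LYP-D3(BJ)/def2-TZVP are 25.7 kcal/mol for the fluoro member and 24.0 kcal/mol for the 4-fluorophenyl member; the 4-fluorophenyl member's is the lower by 1.7 kcal/mol. The barriers move by -0.6 kcal/mol for the fluoro member and by -1.5 kcal/mol for the 4-fluorophenyl member between B3LYP-D3(BJ)/def2-SVP and B3LYP-D3(BJ)/def2-TZVP: the gap (the 4-fluorophenyl member's barrier less the fluoro member's) goes from -0.8 kcal/mol to -1.7 kcal/mol and so moves by 0.9 kcal/mol. Among 399 counted pairs that 336 reactions of the class form, the sizes of the moves have these medians: 1.3 kcal/mol for a barrier, 0.3 kcal/mol for a gap; for eight of ten gaps the move is 1.0 kcal/mol or less; among the 266 pairs with a called gap at B3LYP-D3(BJ)/def2-SVP the order is the same at B3LYP-D3(BJ)/def2-TZVP for 243, the other way round for none and too close to call for 23; this pair is one of those counted. With a further pair of the class in view, the gap at B3LYP-D3(BJ)/def2-TZVP is estimated as the gap at B3LYP-D3(BJ)/def2-SVP, plus or minus 1.0 kcal/mol in eight cases of ten; a single barrier is another matter: its median move, 1.3 kcal/mol, is at least twice the gap's, 0.3 kcal/mol; how true either level is lies outside these numbers. The gap of this pair moves by 0.9 kcal/mol, which lies within the 1.0 kcal/mol that covers eight cases of ten; at B3LYP-D3(BJ)/def2-SVP the two are too close to call; at B3LYP-D3(BJ)/def2-TZVP the 4-fluorophenyl member has the lower barrier.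

How often such an estimate holds was counted on some computed cases of the class; for further cases it may hold less often.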